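What could the forecaster see? The two drawn molecules, the product, the list of bonds that change, the method and the medium. What it could not see: any length, any bond order, any energy from the calculation. I start where it started.

I read the structures. Partner A is `[N-:2]=[N+:6]=[CH:5]c1ccccc1`, which bears N2, C5 and N6, and partner B is `[CH2:9]=[CH:3]C(N)=O`, which bears C3 and C9. In partner A the carbon C5 carries a phenyl ring and one hydrogen. C5 is joined to N6, and N6 to the terminal nitrogen N2. In partner B the carbon C3 carries the amide group, and C9 is the methylene end. The product is a five-membered ring. C5-C3 forms. N2-C9 forms. That places the phenyl group and the amide group on neighbouring ring carbons. I write the whole change down once: `c1ccc([CH:5]=[N+:6]=[N-:2])cc1.NC(=O)[CH:3]=[CH2:9]>>NC(=O)[C@@H:3]1[C@H:5](c2ccccc2)[N:6]=[N:2][CH2:9]1`.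

Now the forecast. The forecaster reasoned that the carbon-carbon bond would run ahead of the nitrogen-carbon bond. It thought that a diazo carbon meeting an alkene carbon next to an amide should take the lead, and that the nitrogen end would trail. From that it expected the carbon-carbon distance at the saddle point to be the shorter of the two. For the barrier, the forecaster judged the amide to be a weaker helper than an ester or a nitrile would be. It also thought that the phenyl group should damp the dipole through conjugation. The forecaster assumed that counting from the complex of the two partners would add something to the climb. Finally, the forecaster pictured both new bonds as still long and the ring as not yet puckered, so it expected an early transition state.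

That is all of the reasoning. I move to the calculation and take one thing at a time.

Geometry comes before anything else. The reacting atoms form a ring of five atoms at the saddle point, and partner B is s-trans there. I look at the carbon-carbon contact. The optimised structure has C5-C3 measuring 2.28 Å at the transition state. On this distance, the forecast of 2.20 Å for C5-C3 is 0.08 Å shorter than the calculated value and counts as a hit. For scale I note C5-C3 measuring 1.55 Å at the product end of the path.

Next, the nitrogen-carbon contact. Here I find N2-C9 measuring 2.13 Å at the transition state. The forecast of 2.50 Å for N2-C9 is 0.37 Å longer than the calculated value. The ring, once closed, shows N2-C9 measuring 1.49 Å at the product end of the path.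

Lengths are one measure. Bond orders are another, and I need to say what kind I mean: the bond orders are of Wiberg's kind, in the IAO basis and the charges are IAO charges, at B3LYP-D3(BJ)/def2-SVP. In these terms, the bond order of N2-C9 at the transition state, 0.39, is larger than that of C5-C3, 0.32. The forecast that the carbon-carbon bond would run ahead and be the shorter of the two does not hold. The bonds inside the partners have moved too. Partner A shows a bond order of 1.25 for C5-N6 at the transition state and a bond order of 2.24 for N2-N6. Partner B shows a bond order of 1.51 for C3-C9. How evenly do all these changes run? The calculation reports a synchronicity of 0.92 at the transition state, and the path has a single stage.

How far along is the whole thing? I take the two new bonds as the yardstick: on average the two forming bonds stand at 36% of their change in bond order at the transition state. As to where the saddle point lies on the path, the blind forecast that the transition state would be early holds: this is an early transition state.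

Does charge pass between the two molecules? It does: partner A has given up 0.10 e of charge at the transition state, and partner B has taken up 0.10 e of charge at the transition state. The frontier orbitals give the setting for that flow, because the gap from the HOMO of partner B to the LUMO of partner A at B3LYP-D3(BJ)/def2-SVP, 5.2 eV, is larger than the gap from the HOMO of partner A to the LUMO of partner B at B3LYP-D3(BJ)/def2-SVP, 4.4 eV.

Now energies. I fix the convention before I quote any: energies are given in enthalpy at PBE0-D3(BJ)/def2-TZVP//B3LYP-D3(BJ)/def2-SVP in the gas phase, unless something else is named, and a barrier is counted from the complex of the two partners.

What does it cost to bend each molecule into shape? I split the climb into its parts. The 21.3 kcal/mol of electronic energy to distort partner A, the 8.7 kcal/mol of electronic energy to distort partner B and the electronic interaction energy of -21.5 kcal/mol between them add up to the barrier of 8.5 kcal/mol in electronic energy above the separated molecules at B3LYP-D3(BJ)/def2-SVP in the gas phase.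

Where does the path end? The ring closure comes with a reaction energy of -26.0 kcal/mol in enthalpy between the minima at the two ends of the path at PBE0-D3(BJ)/def2-TZVP//B3LYP-D3(BJ)/def2-SVP in the gas phase.

The last question is the height of the climb itself. From the complex I get a barrier in enthalpy above the complex of the two partners at PBE0-D3(BJ)/def2-TZVP//B3LYP-D3(BJ)/def2-SVP in the gas phase that comes to 15.0 kcal/mol. Set against that number, the blind forecast of 14.0 kcal/mol for the barrier in enthalpy above the complex of the two partners at PBE0-D3(BJ)/def2-TZVP//B3LYP-D3(BJ)/def2-SVP in the gas phase lies 1.0 kcal/mol under the calculated value and counts as a hit.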